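How high is the barrier between this diene and this thiocarbonyl compound, and how much does the number depend on the level of theory?

Let us read the drawing first: `CC(=O)O/[CH:4]=[CH:7]/[CH:8]=[CH2:5].c1ccc([CH:1]=[S:2])cc1>>CC(=O)O[C@@H:4]1[CH:7]=[CH:8][CH2:5][C@@H:1](c2ccccc2)[S:2]1`. In the diene `[CH2:5]=[CH:8]/[CH:7]=[CH:4]/OC(C)=O`, C4 carries the oxygen of the ester group, C7 and C8 in the middle carry nothing but hydrogen, and C5 is a methylene end. In the partner `[S:2]=[CH:1]c1ccccc1`, C1 carries the phenyl ring and is double-bonded to S2. Two bonds form: C5-C1 and C4-S2. C7-C4 and C5-C8 each drop to a single bond, C8-C7 rises to a double bond, and C1-S2 drops to a single bond. The product `CC(=O)O[C@@H:4]1[CH:7]=[CH:8][CH2:5][C@@H:1](c2ccccc2)[S:2]1` has a six-membered ring holding the sulfur, with the ester group on C4 and the phenyl ring on C1.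

As drawn, from left to right, this step is a hetero-Diels-Alder reaction of a diene with a thiocarbonyl compound.

The saddle point and the minima on both sides were optimised at B3LYP-D3(BJ)/def2-SVP. At the saddle point the reacting atoms form a ring of six atoms, and its shape is exo. Every other level you meet here is a single point on those same structures.

Now the open questions. How high is the barrier at the level where the geometry was found? What reaction energy goes with it? And what do the other levels give for the same structures?

Here the level is B3LYP-D3(BJ)/def2-SVP in the gas phase, energies are told in electronic energy and a barrier is measured from the separated molecules, save where something else is named. On the way to the saddle point, the two molecules meet a 3.3 kcal/mol barrier at B3LYP-D3(BJ)/def2-SVP in the gas phase, in electronic energy, above the separated molecules. The step as a whole comes with a reaction energy of -34.3 kcal/mol at B3LYP-D3(BJ)/def2-SVP in the gas phase, in electronic energy, between the separate, relaxed molecules of the two sides.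

Take the basis sets one after another, beginning with the single point that yields a 4.0 kcal/mol barrier at B3LYP-D3(BJ)/6-31G(d)//B3LYP-D3(BJ)/def2-SVP in the gas phase, in electronic energy, above the separated molecules. For the whole step, the calculation there has a reaction energy of -33.9 kcal/mol at B3LYP-D3(BJ)/6-31G(d)//B3LYP-D3(BJ)/def2-SVP in the gas phase, in electronic energy, between the separate, relaxed molecules of the two sides. Set against the starting value, in electronic energy in the gas phase, the change from B3LYP-D3(BJ)/def2-SVP to B3LYP-D3(BJ)/6-31G(d)//B3LYP-D3(BJ)/def2-SVP moves the barrier, counted from the separated molecules, by 0.7 kcal/mol: the two values count as about the same.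

The next basis set brings a 6.9 kcal/mol barrier at B3LYP-D3(BJ)/def2-TZVP//B3LYP-D3(BJ)/def2-SVP in the gas phase, in electronic energy, above the separated molecules. The step as a whole then stands at a reaction energy of -30.1 kcal/mol at B3LYP-D3(BJ)/def2-TZVP//B3LYP-D3(BJ)/def2-SVP in the gas phase, in electronic energy, between the separate, relaxed molecules of the two sides. Here, in electronic energy in the gas phase, the change from B3LYP-D3(BJ)/def2-SVP to B3LYP-D3(BJ)/def2-TZVP//B3LYP-D3(BJ)/def2-SVP raises the barrier, counted from the separated molecules, by 3.6 kcal/mol.

Last comes a different functional, and with it a 6.0 kcal/mol barrier at M06-2X/6-31G(d)//B3LYP-D3(BJ)/def2-SVP in the gas phase, in electronic energy, above the separated molecules. The whole step here comes to a reaction energy of -39.6 kcal/mol at M06-2X/6-31G(d)//B3LYP-D3(BJ)/def2-SVP in the gas phase, in electronic energy, between the separate, relaxed molecules of the two sides. For this final pair, in electronic energy in the gas phase, the change from B3LYP-D3(BJ)/def2-SVP to M06-2X/6-31G(d)//B3LYP-D3(BJ)/def2-SVP raises the barrier, counted from the separated molecules, by 2.7 kcal/mol. Outside that comparison, ωB97M-V/def2-TZVP, which benchmarks usually find more accurate, gives this step a barrier of 8.8 kcal/mol and a reaction energy of -39.8 kcal/mol on the same geometries.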